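Problem: for `N[CH-:4][NH+:1]=[CH2:2].C[C:5]1(C)O[CH2:7]1>>C[C:5]1(C)O[CH2:7][CH2:2][NH:1][CH:4]1N`, how high is the barrier, and is the transition state early or late? Give the answer in the convention below. Bond orders (Wiberg, IAO basis) and IAO charges are ours, at B3LYP-D3(BJ)/def2-SVP on the geometries of the RGD1 data set. The saddle point and the energies are that set's own: electronic energies at B3LYP-D3/TZVP in the gas phase, each side as the set optimised it, each molecule on its own. The set assigned the saddle point to this reaction with a trained classifier, and it reports no path followed from it at a DFT level.

Solution. Read the structures as drawn. One reactant, `N[CH-:4][NH+:1]=[CH2:2]`, carries a formal negative charge on C4 and a formal positive charge on N1, with C2 as the methylene carbon on the other side of N1. The other reactant, `C[C:5]1(C)O[CH2:7]1`, is a three-membered ring of C5, C7 and an oxygen, and C5 bears two methyl groups. The product `C[C:5]1(C)O[CH2:7][CH2:2][NH:1][CH:4]1N` is a six-membered ring. Setting the pictures side by side: C5-C4 forms, C7-C2 forms, and C5-C7 breaks, while both carbon-oxygen bonds of the small ring are kept. So the three-atom unit C4, N1, C2 is inserted between the two ring carbons, and the reacting atoms at the saddle point make a ring of five.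

How do the three changing bonds look at the saddle point? The optimised structure has lengths of 2.48 Å for C5-C4 and 2.26 Å for C7-C2 and 1.84 Å for C5-C7 at the transition state. How far has each bond changed there? In shares of bond order: C5-C4 has made 28% of its change in bond order, C7-C2 has made 39% of its change in bond order, and C5-C7 has made 42% of its change in bond order. For the breaking bond and the new bond at C7: at the transition state, C5-C7 and C7-C2 are about equally far along. Where does that place the saddle point overall? On this count the three forming and breaking bonds have made 36% of their change in bond order on average at the transition state, and the saddle point is early.

How high is the climb? The calculation finds a barrier of 45.8 kcal/mol above the separate reactants. What does the product side look like in energy? Computed for the step is a reaction energy of -68.1 kcal/mol. The way back has a reverse barrier above the product that comes to 113.9 kcal/mol.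

The answer: a barrier of 45.8 kcal/mol above the separate reactants at B3LYP-D3/TZVP; an early transition state.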